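`F[C:3]F.O=C[C:4](Cl)=[CH2:2]`

Does C3 reach both ends of the double bond at the same pace? Keep that question in mind as you read the step as drawn: `F[C:3]F.O=C[C:4](Cl)=[CH2:2]>>O=C[C@:4]1(Cl)[C:3](F)(F)[CH2:2]1`. The step drawn here, read from left to right, is an addition of a singlet carbene to an alkene (cyclopropanation). Partner A is `F[C:3]F`, which bears C3, and partner B is `[CH2:2]=[C:4](Cl)C=O`, which bears C2 and C4.

Start with what you can read off the drawing. C3 carries two fluorines and nothing else. C2 is a bare methylene end, while C4 bears a chlorine and the carbonyl group. What has to change? Two bonds form, C3-C2 and C3-C4, and C2-C4 drops to a single bond. The product is drawn with a three-membered ring.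

Which pairing of frontier orbitals has the narrower gap? The gap from the HOMO of partner A to the LUMO of partner B at B3LYP-D3(BJ)/def2-SVP, 5.9 eV, is larger than the gap from the HOMO of partner B to the LUMO of partner A at B3LYP-D3(BJ)/def2-SVP, 5.2 eV.

Now go to the transition state. Which end of the double bond has the closer contact with C3? The optimised saddle point has lengths of 2.13 Å for C3-C2 and 2.70 Å for C3-C4 at the transition state. Compare the finished ring, which has C3-C2 at 1.47 Å at the product end of the path and C3-C4 at 1.52 Å.

You also want to know how far each bond has come, and for that you need one convention: the bond orders are of Wiberg's kind, in the IAO basis, at B3LYP-D3(BJ)/def2-SVP. At the saddle point you find a C3-C2 bond order of 0.33 at the transition state and a C3-C4 bond order of 0.20. C3-C2 has made 32% of its change in bond order, and C3-C4 has made 20% of its change in bond order. So what about the pace you asked about? Along the path C3-C4 lags behind C3-C2. Along the path the bonds change in one stage, and the transition state is early.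

Now you can turn to the energies. Unless something else is named, barriers are counted from the separated molecules and given in enthalpy, in the gas phase, at ωB97M-V/def2-TZVP//B3LYP-D3(BJ)/def2-SVP. What does it cost to bend each partner into shape? The electronic distortion energy of partner B at B3LYP-D3(BJ)/def2-SVP in the gas phase, 2.7 kcal/mol, is larger than that of partner A, 0.2 kcal/mol. Set against that cost stands an electronic interaction energy of -3.8 kcal/mol between the two distorted partners at the transition state at B3LYP-D3(BJ)/def2-SVP in the gas phase.

How high is the climb from the separated partners? The calculation gives a barrier of 6.6 kcal/mol at ωB97M-V/def2-TZVP//B3LYP-D3(BJ)/def2-SVP in the gas phase, in enthalpy, above the separated molecules. And where does the step end? Computed from one end to the other, the step has a -43.1 kcal/mol reaction energy at ωB97M-V/def2-TZVP//B3LYP-D3(BJ)/def2-SVP in the gas phase, in enthalpy, between the separate, relaxed molecules of the two sides.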